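`F[C:5]F.COC[C:7](C)=[CH2:8]`

Two bonds have to be made, C5-C8 and C5-C7, and C8-C7 drops to a single bond, in the reaction `F[C:5]F.COC[C:7](C)=[CH2:8]>>COC[C@@:7]1(C)[C:5](F)(F)[CH2:8]1`. The step drawn here, read from left to right, is an addition of a singlet carbene to an alkene (cyclopropanation). C5 is the carbene carbon, and it carries two fluorine atoms and no other substituent. C7 is the inner alkene carbon, with a methyl group and a methoxymethyl group on it, and C8 is the methylene end. Every atom of both partners reappears in the product, whose new ring has three members. The structures leave several questions open. How high is the barrier of this step? Does that height stay put when another kind of energy is quoted for the same saddle point? And where does the count start, at the separated molecules or at the complex that they form?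

Unless something else is named, barriers are counted from the separated molecules and given in electronic energy, in the gas phase, at ωB97M-V/def2-TZVP//B3LYP-D3(BJ)/def2-SVP. On this footing the calculation gives a 7.6 kcal/mol barrier in electronic energy above the separated molecules at ωB97M-V/def2-TZVP//B3LYP-D3(BJ)/def2-SVP in the gas phase. Each further kind of energy is a new reading of one and the same saddle point. Zero-point energy comes in next, and the step shows an 8.9 kcal/mol barrier in electronic energy with zero-point energy above the separated molecules at ωB97M-V/def2-TZVP//B3LYP-D3(BJ)/def2-SVP in the gas phase. Enthalpy then brings an 8.2 kcal/mol barrier in enthalpy above the separated molecules at ωB97M-V/def2-TZVP//B3LYP-D3(BJ)/def2-SVP in the gas phase.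

The free energy of activation is the free energy of the transition state minus that of the reactants, both taken at a stated temperature and standard state. Its harmonic form comes out as a 20.6 kcal/mol barrier in free energy (harmonic, 1 atm) above the separated molecules at ωB97M-V/def2-TZVP//B3LYP-D3(BJ)/def2-SVP in the gas phase. The treatment of low modes is the next thing to vary, and here the step has a 20.9 kcal/mol barrier in free energy (low modes after Grimme, 1 atm) above the separated molecules at ωB97M-V/def2-TZVP//B3LYP-D3(BJ)/def2-SVP in the gas phase. The standard state is the last item on this ladder. The harmonic form then stands at an 18.7 kcal/mol barrier in free energy (harmonic, 1 M) above the separated molecules at ωB97M-V/def2-TZVP//B3LYP-D3(BJ)/def2-SVP in the gas phase, and the form with the Grimme treatment stands at a 19.0 kcal/mol barrier in free energy (low modes after Grimme, 1 M) above the separated molecules at ωB97M-V/def2-TZVP//B3LYP-D3(BJ)/def2-SVP in the gas phase. Read as a shift, the barrier, counted from the separated molecules, rises by 11.4 kcal/mol when free energy (low modes after Grimme, 1 M) takes the place of electronic energy at B3LYP-D3(BJ)/def2-SVP in the gas phase.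

Every count so far has started from the separated molecules. The two partners also form a complex, the minimum at the reactant end of the path, and this minimum is a starting point of its own. The same saddle point then shows a 10.0 kcal/mol barrier in electronic energy above the complex of the two partners at ωB97M-V/def2-TZVP//B3LYP-D3(BJ)/def2-SVP in the gas phase. The matching free-energy figure is a 12.4 kcal/mol barrier in free energy (low modes after Grimme, 1 M) above the complex of the two partners at ωB97M-V/def2-TZVP//B3LYP-D3(BJ)/def2-SVP in the gas phase. How far apart do the two zeros lie? Counted from the complex of the two partners the barrier in electronic energy at B3LYP-D3(BJ)/def2-SVP in the gas phase is 4.9 kcal/mol higher than counted from the separated molecules. One caution: in a basis of this size each partner borrows the other's basis functions once the two are close, which lowers the complex and the transition state by a few kcal/mol against the separated molecules (basis-set superposition).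

Past the saddle point the path runs on to the product, with the new ring closed. The step has a reaction energy that comes to -47.4 kcal/mol in electronic energy between the minima at the two ends of the path at ωB97M-V/def2-TZVP//B3LYP-D3(BJ)/def2-SVP in the gas phase. The same step shows a reaction energy that comes to -50.5 kcal/mol in electronic energy between the minima at the two ends of the path at B3LYP-D3(BJ)/def2-SVP in the gas phase.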